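`N#C[C:2]1=[C:8](C#N)[C@@:10]2(c3c(F)c(F)c(F)c(F)c3F)[CH:1]=[CH:7][C@@H:9]1[CH2:6][CH2:3]2`

You start with the groups at the reacting atoms, as the drawing gives them: C10 carries a pentafluorophenyl group, C9 carries a hydrogen, and C8, next to C10, and C2, next to C9, each carry a cyano group. The reaction as drawn is `N#C[C:2]1=[C:8](C#N)[C@@:10]2(c3c(F)c(F)c(F)c(F)c3F)[CH:1]=[CH:7][C@@H:9]1[CH2:6][CH2:3]2>>N#C[c:2]1[c:8](C#N)[c:10](-c2c(F)c(F)c(F)c(F)c2F)[cH:1][cH:7][cH:9]1.[CH2:6]=[CH2:3]`. The step drawn here, read from left to right, is a retro-Diels-Alder loss of an alkene from a bicyclooctadiene to an arene. What is the molecule on the left? You have a bicyclic carbon skeleton with C9 and C10 as its two bridgeheads, joined by three bridges of two carbons each: C2 and C8 with a double bond between them, C1 and C7 with a second double bond, and the saturated pair C3 and C6, both methylene carbons. Which bridge is lost? The saturated one: C10-C3 breaks, and C9-C6 breaks as well. Are those two bonds alike as drawn? They are not: C3 is attached to a carbon with no hydrogen, C6 to a carbon with one. What is new on the product side? No bond joins two atoms that were apart on the left. C6-C3 rises to a double bond, and this pair of carbons is the ethene molecule, `C=C`. The six carbons C2, C8, C10, C1, C7 and C9 make up the benzene ring of the other product, `N#C[c:2]1[cH:9][cH:7][cH:1][c:10](-c2c(F)c(F)c(F)c(F)c2F)[c:8]1C#N`, a biaryl in which the two cyano groups are neighbours on one ring. And the stereocentres? C9 and C10 are drawn as stereocentres on the left; as ring carbons of the arene, neither is one. Electronic energies in the gas phase are used throughout; both levels are run on one set of geometries, from B3LYP-D3(BJ)/def2-SVP; each reaction energy is taken between the separate, relaxed molecules of the two sides. This step's reaction energy reads -0.5 kcal/mol at B3LYP-D3(BJ)/def2-SVP and -7.3 kcal/mol at B3LYP-D3(BJ)/def2-TZVP; that is a shift of -6.8 kcal/mol. In this class, with 149 steps counted, the same change of level shifts the reaction energy by -6.1 kcal/mol in the median, by -6.6 kcal/mol to -5.8 kcal/mol in eight of ten; among those counted, this step lies under that span. For a further step of this class, the reaction energy at B3LYP-D3(BJ)/def2-TZVP is estimated as the one at B3LYP-D3(BJ)/def2-SVP less 6.1 kcal/mol; 0.5 kcal/mol is the margin (how far that span reaches from its median); what the margin covers is the shift's spread among the counted steps, not the error of either level. For this step the rule yields -0.5 kcal/mol less 6.1 kcal/mol, that is -6.6 kcal/mol, against -7.3 kcal/mol at B3LYP-D3(BJ)/def2-TZVP, a gap of 0.7 kcal/mol, outside the margin. B3LYP-D3(BJ)/def2-TZVP puts this step's reaction energy too low: on the same geometries ωB97M-V/def2-TZVP gives +2.9 kcal/mol. Whether the step is uphill or downhill therefore depends on the level.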